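Two bonds have to be made in `COC(=O)[N-:5]/[N+:8](C)=[N:4]/C.CC(=O)O[CH:1]=[CH2:2]>>COC(=O)[N:5]1[N:8](C)[N:4](C)[C@H:1](OC(C)=O)[CH2:2]1`: N4-C1 and N5-C2. As drawn, from left to right, this step is a 1,3-dipolar cycloaddition of an azimine to an alkene.

Does any bond have to be broken outright? None does. The double bond N4-N8 drops to a single bond, and the double bond C1-C2 drops to a single bond.

What is the nitrogen partner? `C/[N:4]=[N+:8](\C)[N-:5]C(=O)OC` is a chain of three nitrogens, N5, N8 and N4. N5 carries the formal negative charge and the methoxycarbonyl group. N8, the middle atom, carries the formal positive charge and a methyl group. N4 carries a methyl group of its own.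

What is the alkene partner? `[CH2:2]=[CH:1]OC(C)=O` is vinyl acetate. C1 is the alkene carbon that bears the acetoxy group and one hydrogen, and C2 is the methylene end.

What comes out? `COC(=O)[N:5]1[CH2:2][C@@H:1](OC(C)=O)[N:4](C)[N:8]1C` is a saturated five-membered ring, in which the three nitrogens stand in a row and C1 and C2 complete the ring. It carries no formal charges, and C1 is a stereocentre, drawn in one configuration.

Which shape does the transition state take? The transition state of this step has the endo shape, with the acetoxy group as the reference group.

All barriers rest on electronic energies from B3LYP-D3(BJ)/def2-SVP; a barrier is counted from the separated molecules; nothing was optimised in a solvent model: the gas-phase geometries are kept, and the energy in such a model is computed on them as they are. This step has a barrier of 12.6 kcal/mol in a conductor-like polarizable continuum model of acetonitrile and one of 11.3 kcal/mol in the SMD (solvation model based on density) continuum model of acetonitrile; that makes a shift of -1.3 kcal/mol. Across the 224 steps counted in this class, the median of the shifts is -0.7 kcal/mol, and -1.2 kcal/mol to -0.3 kcal/mol is the span of eight in ten; this step, itself counted, lies below that span. With a further step of the class in view, take 0.7 kcal/mol off the value in the conductor-like model of acetonitrile, and the result estimates that step's barrier in the SMD model of acetonitrile, plus or minus 0.5 kcal/mol (so far does the span reach from its median); the margin speaks of the shift alone and leaves open whether either model is right; at 0.5 kcal/mol the margin is over half of the median's 0.7 kcal/mol: the rule says which way the barrier shifts rather than how far. On the present step 12.6 kcal/mol less 0.7 kcal/mol comes out at 11.9 kcal/mol; the barrier computed in the SMD model of acetonitrile is 11.3 kcal/mol, and that leaves 0.6 kcal/mol, outside the margin; with nothing taken off the gap would be 1.3 kcal/mol. On the same geometries the more reliable ωB97M-V/def2-TZVP puts this step's gas-phase barrier 9.6 kcal/mol higher than B3LYP-D3(BJ)/def2-SVP does.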